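At the transition state that joins these two molecules, which new bond is the shorter?

The reaction as drawn is `O=S(c1c(no[n+]1[O-])OC/[CH:6]=[CH:8]/C(NO)=O)(=O)c1ccccc1.C1[CH:5]=[CH:3][CH:1]=[CH:4]1>>[C@H:8]1(C(NO)=O)[C@@H:6]([C@@H:4]2[CH:1]=[CH:3][C@H:5]1C2)COc1no[n+]([O-])c1S(=O)(=O)c1ccccc1`. The first molecule drawn is the substrate, the second the cyclopentadiene. Read left to right, the step is a Diels-Alder reaction.

Which bonds have to change? C6-C4 and C8-C5 form. C8-C6 becomes single, C4-C1 and C3-C5 each drop to a single bond, and C1-C3 becomes double. The unlabelled methylene carbon of the five-membered ring is bonded to C4 and C5 on both sides of the reaction.

Which groups sit on the reacting atoms? C8 carries a carbonyl group whose nitrogen bears a hydroxyl group. C6 carries a methylene group, and oxygen links that methylene to a second five-membered ring. This ring holds two carbons, two nitrogens and one oxygen. One ring nitrogen has a formal positive charge and bears a negatively charged oxygen, and the neighbouring ring carbon bears a sulfonyl group with a phenyl ring. C4 and C5 carry only hydrogen and their ring neighbours. The neural network potential OrbMol v2 produced both energies and geometries. The potential was built to copy ωB97M-V/def2-TZVPD. Geometries and energies both include a correction from a small network taught on like steps at the potential's target DFT level.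

How long are the forming bonds in the saddle-point structure? C6-C4 in the transition state, 2.09 Å, is shorter than C8-C5, 2.32 Å. Next to these stand a C6-C4 distance of 1.56 Å at the product end of the path and a C8-C5 distance of 1.57 Å at the product end.

How far has each bond changed? Here bond orders (Wiberg) and charges are those of GFN2-xTB. The forming bonds show a bond order of 0.40 for C6-C4 in the transition structure and a bond order of 0.27 for C8-C5. The carbon-carbon double bond of the substrate shows a bond order of 1.44 for C8-C6. The ring of the cyclopentadiene shows a bond order of 1.41 for C4-C1, a bond order of 1.41 for C1-C3 and a bond order of 1.49 for C3-C5.

Which molecule gives electrons? The cyclopentadiene has given up electron density at the transition state, and the substrate has taken up electron density at the transition state.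

How high is the climb? For the energies, the zero is the isolated molecules, in gas-phase electronic energy. The calculation gives a 9.2 kcal/mol barrier. A single initial conformer stands behind the barrier.

And how do the two sides of the reaction compare? The computed figure is an energy change of -32.8 kcal/mol between the isolated, relaxed molecules of both sides.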